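We start at the board with the bonds in `CC(=O)[C@@H:7]([O:5][C:8](C)=[O:4])[CH2:3]c1ccccc1>>C[C:8]([OH:4])=[O:5].CC(=O)/[CH:7]=[CH:3]/c1ccccc1`: H3-O4 has to form, while H3-C3 and C7-O5 have to break. As drawn, from left to right, this step is an ester pyrolysis (syn elimination of an acid from a carboxylic or carbonic ester).

Let us read the left side slowly. C7 carries the acetyl group and the ester oxygen O5, and its neighbour C3 carries the phenyl ring and the hydrogen H3. The ester carbon C8 holds O5 and, as its carbonyl oxygen, O4. H3 moves from C3 to O4, and O5 leaves C7. On the right we draw the acid, where C8-O4 drops to a single bond and O5-C8 rises to a double bond. Beside it we draw the unsaturated ketone, where C3-C7 rises to a double bond. In the calculated transition state the reacting atoms form a ring of six atoms. Its shape is s-cis, with the oxygen of the non-reacting carbonyl group on C7 on the same side of its bond to C7 as the forming double bond C3-C7.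

How high is this saddle point? Once we have a number, where does it count from, and what does it rest on? We leave those questions open on the board and take them one at a time.

We settle the terms of the count now: barriers are counted from the reactant at its lowest located minimum; unless something else is named they are given in electronic energy, in the gas phase, at ωB97M-V/def2-TZVP//B3LYP-D3(BJ)/def2-SVP. For this step we write down a 51.0 kcal/mol barrier in electronic energy above the reactant at its lowest located minimum at ωB97M-V/def2-TZVP//B3LYP-D3(BJ)/def2-SVP in the gas phase.

Does the same saddle point carry a second number? The path has a minimum at its reactant end, and that minimum is a starting point of its own. Beside the first figure we put a 47.3 kcal/mol barrier in electronic energy above the minimum at the reactant end of the path at ωB97M-V/def2-TZVP//B3LYP-D3(BJ)/def2-SVP in the gas phase.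

Now we leave every geometry as it stands and ask what the choice of method does to the height. On the geometries optimised at B3LYP-D3(BJ)/def2-SVP, the saddle point's and those of the minima on both sides, the barrier in electronic energy above the reactant at its lowest located minimum in the gas phase comes to 45.2 kcal/mol at B3LYP-D3(BJ)/def2-SVP, 44.6 kcal/mol at B3LYP-D3(BJ)/def2-TZVP, 53.4 kcal/mol at M06-2X/6-311+G(d,p), 53.0 kcal/mol at M06-2X/def2-TZVP and 51.0 kcal/mol at ωB97M-V/def2-TZVP.

How far does each figure sit from the one at the level that supplied the geometries? We begin with the pair from one family: in electronic energy in the gas phase, the change from B3LYP-D3(BJ)/def2-SVP to B3LYP-D3(BJ)/def2-TZVP//B3LYP-D3(BJ)/def2-SVP moves the barrier, counted from the reactant at its lowest located minimum, by 0.6 kcal/mol, which counts as about the same. Next on the board, in electronic energy in the gas phase, the change from B3LYP-D3(BJ)/def2-SVP to M06-2X/6-311+G(d,p)//B3LYP-D3(BJ)/def2-SVP raises the barrier, counted from the reactant at its lowest located minimum, by 8.2 kcal/mol. And on the line below it, in electronic energy in the gas phase, the change from B3LYP-D3(BJ)/def2-SVP to M06-2X/def2-TZVP//B3LYP-D3(BJ)/def2-SVP raises the barrier, counted from the reactant at its lowest located minimum, by 7.8 kcal/mol.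

Where does the step lead? The path ends with a 1.6 kcal/mol reaction energy in electronic energy between the minima at the two ends of the path at B3LYP-D3(BJ)/def2-SVP in the gas phase. It also has a 3.7 kcal/mol reaction energy in electronic energy between the minima at the two ends of the path at ωB97M-V/def2-TZVP//B3LYP-D3(BJ)/def2-SVP in the gas phase.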